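How does the boron and its hydrogen get onto this alkyne, bond by bond, and how high is the climb?

Let us read the drawing before we touch a number: `FC(F)C[C:6]#[CH:4].C[BH:8]C>>C[B:8](C)[C:6](CC(F)F)=[CH2:4]`. On the left, C4 is the terminal alkyne carbon and carries one hydrogen. C6 is the internal alkyne carbon, and it carries a methylene group, which is joined to a carbon bearing two fluorine atoms. B8 carries two methyl groups and H8. On the right, B8 sits on C6, the former H8 sits on C4, and C4 now carries two hydrogens. Two bonds form, C6-B8 and C4-H8, and B8-H8 breaks.

As drawn, from left to right, this step is a hydroboration of an alkyne by a free monomeric borane, boron and hydrogen adding to one side over four centres.

Now think as the forecaster did, from the structures alone. The forecaster reasoned that boron on the internal carbon C6 would be the less favourable placement. It reasoned that positive character would gather on C4 and that the alkyl chain could stabilize it poorly. The forecaster thought the two fluorine atoms would draw electron density from the alkyne and add slightly to the barrier. The forecaster pictured the alkyne pi electrons passing into the empty boron orbital at the outset. It reasoned that the change in B8-H8 would come before the change in C4-H8. The forecaster judged that the pi complex would already resemble the transition state, so the transition state should be early. The path should run in a single concerted stage, with no intermediate plateau.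

Now we follow the path from the reactant end. The level is B3LYP-D3(BJ)/def2-SVP in the gas phase and the energies are given in electronic energy, unless something else is named; a barrier is counted from the complex of the two partners. By bond order is meant the Wiberg bond order in the IAO basis.

Watch C6-B8, C4-H8 and B8-H8 here: 25% into the stretch of the path in which the bonds change, the electronic energy at B3LYP-D3(BJ)/def2-SVP in the gas phase stands at 4.7 kcal/mol above the complex of the two partners; C6-B8 is 2.03 Å long (bond order 0.32), C4-H8 is 2.14 Å long (0.03), B8-H8 is 1.23 Å long (0.88).

Where does the transition state lie? The transition state lies at 41% of the stretch of the path in which the bonds change. The blind forecast that the transition state would be early holds: judged by how far the bond changes have come at the transition state, 26% on average (under 40% early, over 60% late), the transition state is early; the per cent of the stretch says where it lies on the way, which is another measure.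

How high is it? The calculation gives a 6.2 kcal/mol barrier in electronic energy above the complex of the two partners at ωB97M-V/def2-TZVP//B3LYP-D3(BJ)/def2-SVP in the gas phase, and beside it stands a 5.5 kcal/mol barrier in electronic energy above the complex of the two partners at B3LYP-D3(BJ)/def2-SVP in the gas phase. The blind forecast of 10.0 kcal/mol for the barrier in electronic energy above the complex of the two partners at B3LYP-D3(BJ)/def2-SVP in the gas phase came out 4.5 kcal/mol too high.

Do the bonds change together or one after the other? Along the path C4-H8 lags behind C6-B8. C6-B8 reaches half of its change at 44% of the stretch of the path in which the bonds change, and C4-H8 reaches half of its change at 60% of that stretch. B8-H8 reaches half of its change at 57% of that stretch. For the two bonds at H8, the blind forecast that B8-H8 would change before C4-H8 along the path stays open: the calculation does not settle it. As for the shape of the path, the forecast that the path would run in one stage holds: along the path the bonds change in one stage.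

Now take C6-B8, C4-H8 and B8-H8 once more: 99% into the stretch of the path in which the bonds change, the electronic energy at B3LYP-D3(BJ)/def2-SVP in the gas phase stands at 31.1 kcal/mol below the complex of the two partners; C6-B8 is 1.55 Å long (bond order 0.93), C4-H8 is 1.11 Å long (0.92), B8-H8 is 2.19 Å long (0.03).

Mind the gap: at 99% of that stretch the path is not yet at its end: the energy there lies 16.7 kcal/mol above the minimum at the product end of the path. The step as a whole has a reaction energy of -47.8 kcal/mol in electronic energy between the minima at the two ends of the path at B3LYP-D3(BJ)/def2-SVP in the gas phase.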